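How close can someone come to this transition state from the drawn structures alone?

Let us go through it slowly. The forecaster could see the two structures, the bonds that change, the level and the medium, and it could see no number of the calculation. Here is what it had in front of it, labels included: `CC(=O)N[c:6]1o[cH:2][cH:1][cH:7]1.c1cc(C[CH:3]=[O:9])co1>>CC(=O)N[C@:6]12O[C@H:2]([CH:1]=[CH:7]1)[C@@H:3](Cc1ccoc1)[O:9]2`. As drawn, from left to right, this step is a hetero-Diels-Alder reaction of a diene with a heterodienophile. Partner A is `CC(=O)N[c:6]1[cH:7][cH:1][cH:2]o1`, which bears C1, C2, C6 and C7, and partner B is `[O:9]=[CH:3]Cc1ccoc1`, which bears C3 and O9.

Read the drawing first, as anyone can. In partner A the five-membered ring holds one oxygen, and that oxygen is bonded to C2 and C6. C6 carries the acetamido group, and C1 and C7 complete the ring. Partner B ends in an aldehyde group, with C3 double-bonded to O9. Two bonds form, C2-C3 and C6-O9, so C3 and O9 come to bridge C2 and C6. C3-O9 drops to a single bond, and C1-C7 rises to a double bond. The transition state in question is the exo one, and in it the reacting atoms form a ring of six atoms.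

Now follow the forecaster's reasoning. The forecaster reasoned that the acetamido nitrogen would donate into the ring and make C2 the most nucleophilic site. It reasoned that C3 would be the electrophilic end of the aldehyde. The forecaster expected C2-C3 to be a partly formed bond at the transition state. The forecaster expected C6-O9 to stay long there because the nitrogen lone pair would stabilize the positive charge building on C6. The forecaster reasoned that the oxygen would need to close onto C6 only late. The forecaster expected the barrier to reflect the cost of disturbing the ring of partner A. It reasoned that a strong donor-acceptor match between the partners would offset that cost. The forecaster judged that the gas phase would offer no help to a polarized transition state. The forecaster concluded that the transition state would be central since C2 and C3 would already have started to pyramidalize.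

With that reasoning laid out, we can turn to the computed structure, one item at a time. The optimised transition state has a C2-C3 distance of 1.76 Å at the transition state, and the forecast of 2.05 Å for C2-C3 was 0.29 Å too long. For the second new bond it has a C6-O9 distance of 2.13 Å, and the forecast of 2.55 Å for C6-O9 was 0.42 Å too long. To see where those distances are heading, look at the end of the path, with a C2-C3 distance of 1.57 Å at the product end of the path and a C6-O9 distance of 1.47 Å.

Distances are one measure of progress, and bond orders are another. For this second measure, the charges are IAO charges and the bond orders are of Wiberg's kind, in the IAO basis, at B3LYP-D3(BJ)/def2-SVP. The saddle point carries C2-C3 with a bond order of 0.68 at the transition state and C6-O9 with a bond order of 0.27. C2-C3 has covered 73% of the way to its product bond order, and C6-O9 has covered 32% of the way to its product bond order. The two forming bonds have made 52% of their change in bond order on average. Set against each other, the two bonds show a synchronicity of 0.61 at the transition state. The blind forecast that the transition state would be central holds: this is a central transition state.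

Next, look at the electrons that pass between the molecules. Partner A has given up 0.38 e of charge at the transition state, and partner B has taken up 0.38 e of charge at the transition state. On the orbital side, the gap from the HOMO of partner A to the LUMO of partner B at B3LYP-D3(BJ)/def2-SVP, 4.8 eV, is smaller than the gap from the HOMO of partner B to the LUMO of partner A at B3LYP-D3(BJ)/def2-SVP, 6.1 eV.

Only now do energies enter the story. Unless the sentence names something else, read every energy as electronic energy at ωB97M-V/def2-TZVP on geometries from B3LYP-D3(BJ)/def2-SVP in the gas phase and every barrier as measured from the separated molecules. Begin the account with the two partners as they stand at the transition state. The 30.3 kcal/mol of electronic energy to distort partner A, the 26.0 kcal/mol of electronic energy to distort partner B and the electronic interaction energy of -41.0 kcal/mol between them add up to the barrier of 15.3 kcal/mol in electronic energy above the separated molecules at B3LYP-D3(BJ)/def2-SVP in the gas phase. For the whole step, the calculation gives a reaction energy that comes to -3.5 kcal/mol in electronic energy between the separate, relaxed molecules of the two sides at ωB97M-V/def2-TZVP//B3LYP-D3(BJ)/def2-SVP in the gas phase. The last item is the climb itself, and here the step has a barrier that comes to 17.4 kcal/mol in electronic energy above the separated molecules at ωB97M-V/def2-TZVP//B3LYP-D3(BJ)/def2-SVP in the gas phase. The blind forecast of 20.0 kcal/mol for the barrier in electronic energy above the separated molecules at ωB97M-V/def2-TZVP//B3LYP-D3(BJ)/def2-SVP in the gas phase was 2.6 kcal/mol too high.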